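The drawn structures come first: `c1c2c(ccc1C[C@@H:6](OC(C)=O)C(C)(C)O)[nH]c(c2C[C@@H]1NC([C@H](C)NC1=O)=O)C(C=C)(C)C.[N:8]1([O:7])C(=O)c2c(cccc2)C1=O>>C1(=O)[C@H](Cc2c3c(ccc(C[C:6](C(C)(C)O)OC(C)=O)c3)[nH]c2C(C)(C)C=C)NC([C@H](C)N1)=O.c12C(=O)[N:8]([OH:7])C(=O)c2cccc1`. What do the labels mark? C6 bears H6, an acetate oxygen, a methylene group and a carbon with a hydroxyl and two methyl groups. O7 is the oxygen on N8 of the phthalimide oxyl. The C6-H6 bond breaks and the H6-O7 bond forms, and on the product side C6 has no hydrogen.

Read left to right, the step is a hydrogen atom transfer to the phthalimide N-oxyl radical.

What can be said with no calculation at hand? The forecaster saw the drawings, the bonds that change, the method and what was asked, but no number. The forecaster reasoned that an electrophilic oxygen radical would pull H6 from C6. The forecaster judged that the acetoxy group would stabilise the developing radical only weakly. It reasoned that the ester would tie up the oxygen lone pair and that the group's inductive pull would disfavour the attack. The forecaster expected the C6-H6 bond to be a little stronger than the H6-O7 bond formed. It inferred that the step would be mildly endergonic and that the transition state should lie slightly late. That should give a stretched C6-H6 bond and a forming H6-O7 bond that is fairly short. For the barrier, the forecaster assumed a moderate intrinsic cost for a bond activated but not benzylic. It expected a small free energy penalty from tightening low modes on top.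

What do the numbers rest on? One convention comes ahead of them: the measure is gas-phase free energy (Grimme's treatment of low modes, 298 K, 1 atm), from the two partners' complex. Both energies and geometries were taken from the neural network potential OrbMol v2. The potential imitates ωB97M-V/def2-TZVPD. Each electronic energy includes a correction from a small network taught on like steps at the potential's target DFT level.

How long is the breaking bond? The reactant has C6-H6 at 1.09 Å in the path's first minimum, and the saddle point has C6-H6 at 1.33 Å at the saddle point. The guess of 1.31 Å for C6-H6 is 0.02 Å shorter than the calculated value.

And the bond that forms? The product has H6-O7 of length 0.98 Å at the product end of the path, and the saddle point has an H6-O7 distance of 1.23 Å at the transition state. The guess of 1.20 Å for H6-O7 is 0.03 Å shorter than the calculated value.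

The imide's own N8-O7 bond deserves a look as well: the optimised structures have an N8-O7 separation of 1.25 Å at the path's reactant end, N8-O7 at 1.33 Å at the saddle and N8-O7 at 1.36 Å at the product end of the path.

How do the two sides compare in energy? Here the calculation yields an energy change of 10.0 kcal/mol between the minima at either end, with the products together as one complex.

How high, then, is the climb? The step has a 21.1 kcal/mol barrier; the blind guess of 16.0 kcal/mol for the barrier lies 5.1 kcal/mol under the calculated value. One arrangement and conformer of the partners was followed, and a lower one is not ruled out. The drawing leaves out a hydrogen bond from H6 to an ester oxygen, present at the saddle point and at the end. Thermal terms stem from the potential without the correction.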